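The case for discussion is this structure: `c12[n:6]([cH:7]cn1)[c:5]([cH:9]c(-c1c(cc(cc1)F)Cl)c2C#N)-[c:10]1[c:3]2c([nH][cH:4]1)ccc[cH:1]2`. A neural network potential named OrbMol v2 gave both energies and geometries. Begin the walk at the cyano group, which sits on a six-membered aromatic ring, on the carbon adjacent to the carbon shared with a fused five-membered ring. The neighbouring ring carbon carries a phenyl ring, with chlorine on the carbon adjacent to the point of attachment and fluorine on the carbon opposite that point. Continuing around the six-membered ring, one reaches C9 and then C5, whose other ring neighbour is N6. That nitrogen is shared with the five-membered ring, an imidazole whose second nitrogen lies on the far side, bonded to the shared carbon. At C5 the walk leaves the fused core along the bond C10-C5 and enters an indole, attached through C10, with its ring nitrogen bearing a hydrogen. The chlorinated phenyl ring and the cyano group stay remote from this bond, at the far side of the core.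

What happens here is a turn about the bond that joins two aromatic rings, through the plane. Next to the axis, N6 belongs to a fused ring, C9 bears a hydrogen, C3 belongs to a fused ring and C4 bears a hydrogen. In the flat form C3 lines up with C9, and C4 with N6.

The drawing leaves several matters open. How far do the two ring planes travel on the way to the flat form? Does the axis stretch, and does the angle at C5 open? How near do the hydrogens on the two edges come? What does the passage cost, and where does it end?

The ring planes come first. The angle between the two ring planes moves from about 45° through 1° at the top of the barrier to about 45°. The dihedral angle C3-C10-C5-N6 measures -178° at the top of the barrier. The axis and the angle at its end answer the second question. C10-C5 moves from 1.46 Å through 1.47 Å at the top of the barrier to 1.46 Å. The angle C10-C5-N6 moves from 120° through 123° at the top of the barrier to 120°. The two edges then give the contacts. On the edge where C3 faces C9, the closest contact at the top of the barrier is H1···H9 at 1.73 Å. Where C4 passes N6, the nearest approach is H4···H7 at 1.74 Å. The potential was trained to match ωB97M-V with def2-TZVPD. The energies complete the account. The zero is the starting minimum, with gas-phase electronic energy. The passage costs a 7.1 kcal/mol barrier. The path began from one starting conformer. The end lies at 0.7 kcal/mol against the start, which counts as level. A second flat form, C3 beside N6, was left out.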